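How much of this step can a chemist work out from the drawing alone, `C[C@@H:8]1[CH:6]=[C:9](OC(F)(F)F)[CH2:2][S:7]1(=O)=O>>C/[CH:8]=[CH:6]\[C:9](OC(F)(F)F)=[CH2:2].O=[S:7]=O`, and what does the calculation say afterwards?

Let us begin with what the forecaster could see, and what not. It had the drawing, the list of bonds that change, the level of theory and the medium. It had no number from any calculation.

Look at the drawing as it did. The ring is five-membered and runs through S7, C8, C6, C9 and C2. S7 carries two oxygens, C8 carries a methyl group, C9 carries the trifluoromethoxy group, and C2 is a plain methylene. C6 and C9 share the double bond of the ring. On the right of the arrow, S7 has left with its two oxygens as `O=[S:7]=O`, and the carbons remain as the diene `[CH2:2]=[C:9](/[CH:6]=[CH:8]\C)OC(F)(F)F`. So C8-S7 and C2-S7 break. C8-C6 rises to a double bond, C9-C2 rises to a double bond, and C6-C9 drops to a single bond.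

The step drawn here, read from left to right, is a cheletropic loss of sulfur dioxide from a 3-sulfolene to a diene.

What would someone with only this drawing expect? The forecaster reasoned that the methyl group on C8 would stabilise the partial radical or allylic character developing at that carbon. It expected C8-S7 to stretch further than C2-S7 for that reason. The trifluoromethoxy group should stand off the breaking bonds and give the diene a small conjugative stabilisation. Both substituents should lower the barrier only slightly from that of the bare ring. The forecaster concluded that both carbon-sulfur bonds would be stretched well past their starting lengths and still be unsevered at the top of the path. It reasoned that bond breaking would be partly done and the diene partly formed, so the transition state should sit centrally along the path.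

Now let us go to the calculation, one question at a time. It locates a structure with a single imaginary frequency of 326i cm-1. Of the stretching of the two breaking bonds in the imaginary mode, C8-S7 makes up 48%.

Take the bond at C8, the carbon with the methyl group. The calculation starts this bond from a C8-S7 distance of 1.86 Å at the reactant end of the path and carries it to a C8-S7 distance of 2.43 Å at the transition state. The forecast of 2.55 Å for C8-S7 came out 0.12 Å too long, which counts as a hit.

Now the bond at the methylene carbon. It goes from a C2-S7 distance of 1.84 Å at the reactant end of the path to a C2-S7 distance of 2.26 Å at the transition state. The forecast of 2.35 Å for C2-S7 came out 0.09 Å too long, which counts as a hit.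

Distances are one measure, and the bonding itself is another. By bond order is meant the Wiberg bond order in the IAO basis, by charge the IAO charge, at B3LYP-D3(BJ)/def2-SVP. The two bonds to sulfur stand at a C8-S7 bond order of 0.28 at the transition state and a C2-S7 bond order of 0.37. Along the carbon chain the optimised structure has a C8-C6 bond order of 1.39, a C9-C2 bond order of 1.32 and a C6-C9 bond order of 1.45.

Charges give a view of the same atoms. For the departing sulfur the calculation shows S7 with a charge of 1.90 e at the reactant end of the path, then S7 with a charge of 1.50 e at the transition state. The methyl-bearing end goes from C8 with a charge of -0.27 e at the reactant end of the path to C8 with a charge of -0.13 e at the transition state. The methylene end goes from C2 with a charge of -0.47 e at the reactant end of the path to C2 with a charge of -0.38 e at the transition state.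

So how far along the path does this structure stand? C8-S7 has covered 64% of the way to its product bond order, and C2-S7 has covered 50% of the way to its product bond order. On average the two breaking bonds stand at 57% of their change in bond order. The blind forecast that the transition state would be central holds: the saddle point is central.

That leaves the energies. Unless something else is named, an energy here is a free energy (harmonic, 1 M) at ωB97M-V/def2-TZVP on geometries from B3LYP-D3(BJ)/def2-SVP in the gas phase, and a barrier is counted from the minimum at the reactant end of the path. For the overall balance of the step, the calculation has a 7.1 kcal/mol reaction energy in free energy (harmonic, 1 M) between the minima at the two ends of the path at ωB97M-V/def2-TZVP//B3LYP-D3(BJ)/def2-SVP in the gas phase. The climb itself is a barrier in free energy (harmonic, 1 M) above the minimum at the reactant end of the path at ωB97M-V/def2-TZVP//B3LYP-D3(BJ)/def2-SVP in the gas phase that comes to 33.5 kcal/mol. The blind forecast of 31.0 kcal/mol for the barrier in free energy (harmonic, 1 M) above the minimum at the reactant end of the path at ωB97M-V/def2-TZVP//B3LYP-D3(BJ)/def2-SVP in the gas phase came out 2.5 kcal/mol too low.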